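The question is what happens along the path of this step, bond by bond and energy by energy: `COC(=O)[C:2]([CH2:9][CH2:6][C:5](F)=[CH2:7])=[CH2:1]>>COC(=O)[C:2](=[CH2:9])[CH2:1][CH2:7][C:5](F)=[CH2:6]`. The ester group sits on C2 and the fluorine on C5. C2 also carries the methylene end C1 and the chain carbon C9, while C5 also carries the methylene end C7 and the chain carbon C6. The single bond C6-C9 joins the two chain carbons. In the reactant as drawn, C2-C1 and C7-C5 are the double bonds. The six atoms C1, C2, C9, C6, C5 and C7 take part: the new bond C7-C1 forms and C6-C9 breaks. C5-C6 and C9-C2 rise to double bonds, and C7-C5 and C2-C1 drop to single bonds. The ester group stays on C2 and the fluorine stays on C5.

As drawn, from left to right, this step is a Cope rearrangement. The molecules on the two sides of this step are the same, though atoms have changed places: the step is degenerate.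

The forecaster reasoned that the two sides of the step would have the same constitution. It concluded that the transition state should sit at the midpoint of the path. The forecaster pictured a tight diyl-like transition state with radical-like character at the two internal carbons. It argued that the ester group should stabilize such character through conjugation. It argued that the fluorine could also help by donating to a neighbouring electron-deficient centre. From this the forecaster expected the forming bond C7-C1 to lead the cleavage of C6-C9. The forecaster saw no sign of a stable intermediate, so it expected a single stage through one saddle point. It reasoned that the two groups should lower the barrier of an unsubstituted chair rearrangement, with the ester counted as the stronger stabilizer and the fluorine as the weaker.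

Unless something else is named, an energy here is an electronic energy at B3LYP-D3(BJ)/def2-SVP in the gas phase and a barrier is counted from the minimum at the reactant end of the path. By bond order is meant the Wiberg bond order in the IAO basis. On the climb, the bonds to look at are C7-C1 and C6-C9: the point at 26% of the stretch of the path in which the bonds change has an electronic energy at B3LYP-D3(BJ)/def2-SVP in the gas phase of 20.4 kcal/mol above the minimum at the reactant end of the path, with 2.17 Å for C7-C1 (bond order 0.25), 1.63 Å for C6-C9 (0.88).

Where does the transition state lie? The blind forecast that the transition state would be central holds: judged by how far the bond changes have come at the transition state, 50% on average (under 40% early, over 60% late), the transition state is central; the per cent of the stretch says where it lies on the way, which is another measure.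

How high is the saddle point? The calculation gives a 32.6 kcal/mol barrier at ωB97M-V/def2-TZVP//B3LYP-D3(BJ)/def2-SVP in the gas phase, in electronic energy, above the minimum at the reactant end of the path. Beside it stands a 27.3 kcal/mol barrier at B3LYP-D3(BJ)/def2-SVP in the gas phase, in electronic energy, above the minimum at the reactant end of the path. The blind forecast of 29.0 kcal/mol for the barrier in electronic energy above the minimum at the reactant end of the path at B3LYP-D3(BJ)/def2-SVP in the gas phase came out 1.7 kcal/mol too high, which counts as a hit.

Do the two bonds change together or one after the other? The blind forecast that C7-C1 would change before C6-C9 along the path holds: along the path C6-C9 lags behind C7-C1. C7-C1 has made half of its change by 40% of the stretch of the path in which the bonds change, and C6-C9 has made half of its change by 60% of that stretch.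

How many stages does the path have? The blind forecast that the path would run in one stage holds: the path runs in one stage.

Then the bonds to look at are again C7-C1 and C6-C9: the point at 98% of the stretch of the path in which the bonds change has an electronic energy at B3LYP-D3(BJ)/def2-SVP in the gas phase of 9.4 kcal/mol above the minimum at the reactant end of the path, with 1.58 Å for C7-C1 (bond order 0.94), 2.59 Å for C6-C9 (0.07). At 98% of that stretch the path is not yet at its end: the energy there lies 10.0 kcal/mol above the minimum at the product end of the path. The step has a reaction energy of -0.6 kcal/mol at B3LYP-D3(BJ)/def2-SVP in the gas phase, in electronic energy, between the minima at the two ends of the path.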